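We begin with the ring of atoms in which the bonds change, and the step goes on the board as drawn: `C/[CH:5]=[CH:1]/[CH:2]=[CH2:3].C[C:9](C(=O)C(F)(F)F)=[CH2:7]>>C[C@@H:5]1[CH:1]=[CH:2][CH2:3][CH2:7][C@@:9]1(C)C(=O)C(F)(F)F`. At the saddle point the reacting atoms form a ring of six: C3, C2, C1, C5, C9 and C7. The step drawn here, read from left to right, is a Diels-Alder reaction. Two new bonds close that ring, C3-C7 and C5-C9. C2-C1 rises to a double bond. C3-C2 drops to a single bond, C1-C5 drops to a single bond, and C7-C9 drops to a single bond.

The saddle point we have is exo, with the ketone's carbonyl group s-cis to the C7-C9 double bond, and it is optimised, with the minima on both sides, at B3LYP-D3(BJ)/def2-SVP. Every other level here is a single point on those geometries. What does each of those levels do to the barrier of this one saddle point? What barrier does each level give? And what reaction energy?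

One convention for the board: unless something else is named, an energy here is an electronic energy at B3LYP-D3(BJ)/def2-SVP in the gas phase and a barrier is counted from the separated molecules. We take the shifts now, and we begin with the basis set: from B3LYP-D3(BJ)/def2-SVP to B3LYP-D3(BJ)/def2-TZVP//B3LYP-D3(BJ)/def2-SVP the barrier, counted from the separated molecules, rises by 4.8 kcal/mol; both barriers are in electronic energy in the gas phase. Next we keep the basis set of the geometry and change the functional: from B3LYP-D3(BJ)/def2-SVP to ωB97X-D/def2-SVP//B3LYP-D3(BJ)/def2-SVP the barrier, counted from the separated molecules, rises by 3.9 kcal/mol; both barriers are in electronic energy in the gas phase. With that second functional and another basis set, from B3LYP-D3(BJ)/def2-SVP to ωB97X-D/6-311+G(d,p)//B3LYP-D3(BJ)/def2-SVP the barrier, counted from the separated molecules, rises by 6.0 kcal/mol; both barriers are in electronic energy in the gas phase. Then comes a third functional, on the basis set of our first shift: from B3LYP-D3(BJ)/def2-SVP to ωB97M-V/def2-TZVP//B3LYP-D3(BJ)/def2-SVP the barrier, counted from the separated molecules, rises by 9.1 kcal/mol; both barriers are in electronic energy in the gas phase.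

Now the barriers themselves, in the same sequence. Our starting point is an 8.4 kcal/mol barrier above the separated molecules, in electronic energy at B3LYP-D3(BJ)/def2-SVP in the gas phase. The first single point gives a 13.2 kcal/mol barrier above the separated molecules, in electronic energy at B3LYP-D3(BJ)/def2-TZVP//B3LYP-D3(BJ)/def2-SVP in the gas phase. The second gives a 12.3 kcal/mol barrier above the separated molecules, in electronic energy at ωB97X-D/def2-SVP//B3LYP-D3(BJ)/def2-SVP in the gas phase. The third has a 14.4 kcal/mol barrier above the separated molecules, in electronic energy at ωB97X-D/6-311+G(d,p)//B3LYP-D3(BJ)/def2-SVP in the gas phase. The fourth has a 17.5 kcal/mol barrier above the separated molecules, in electronic energy at ωB97M-V/def2-TZVP//B3LYP-D3(BJ)/def2-SVP in the gas phase.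

We turn to the two ends of the step, the separated reactants and the product. Here we start with a reaction energy that comes to -39.5 kcal/mol between the separate, relaxed molecules of the two sides, in electronic energy at B3LYP-D3(BJ)/def2-SVP in the gas phase. The first single point gives a reaction energy that comes to -30.7 kcal/mol between the separate, relaxed molecules of the two sides, in electronic energy at B3LYP-D3(BJ)/def2-TZVP//B3LYP-D3(BJ)/def2-SVP in the gas phase. The second gives a reaction energy that comes to -48.1 kcal/mol between the separate, relaxed molecules of the two sides, in electronic energy at ωB97X-D/def2-SVP//B3LYP-D3(BJ)/def2-SVP in the gas phase. The third has a reaction energy that comes to -42.7 kcal/mol between the separate, relaxed molecules of the two sides, in electronic energy at ωB97X-D/6-311+G(d,p)//B3LYP-D3(BJ)/def2-SVP in the gas phase. The fourth has a reaction energy that comes to -41.5 kcal/mol between the separate, relaxed molecules of the two sides, in electronic energy at ωB97M-V/def2-TZVP//B3LYP-D3(BJ)/def2-SVP in the gas phase.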